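`O=[S@@:2](c1ccccc1)[O:5][CH2:6][C:8](Cl)=[CH2:7]`

The bond C7-S2 has to be made and the bond C6-O5 has to be broken in `O=[S@@:2](c1ccccc1)[O:5][CH2:6][C:8](Cl)=[CH2:7]>>O=[S:2](c1ccccc1)([CH2:7][C:8](Cl)=[CH2:6])=[O:5]`.

The step drawn here, read from left to right, is a [2,3] rearrangement of an allyl sulfinate to an allyl sulfone.

What else differs between the two drawings? S2 holds the phenyl ring and a doubly bonded oxygen on both sides of the arrow. In the reactant, S2 also carries O5 by a single bond, and O5 carries C6. C8 bears the chlorine, a single bond to C6 and a double bond to C7. In the product, O5 is doubly bonded to S2, and S2 holds C7. The three-carbon chain has swapped ends: it was attached through C6, and it is attached through C7. C8-C6 rises to a double bond, C7-C8 drops to a single bond and O5-S2 rises to a double bond. The chlorine stays on C8. At the transition state the reacting atoms form a ring of five atoms: S2, O5, C6, C8 and C7.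

This saddle point can carry several figures called the barrier. How high is it in the energy chosen here? How far does that figure move with the level of theory? And what does a surrounding medium do to it?

What follows is electronic energy at ωB97M-V/def2-TZVP on geometries from B3LYP-D3(BJ)/def2-SVP in the gas phase, with each barrier counted from the reactant at its lowest located minimum, wherever nothing else is named. For this step the calculation gives a 40.6 kcal/mol barrier above the reactant at its lowest located minimum, in electronic energy at ωB97M-V/def2-TZVP//B3LYP-D3(BJ)/def2-SVP in the gas phase.

What becomes of the figure when the structures stay as they are and only the level is another one? On the geometries optimised at B3LYP-D3(BJ)/def2-SVP, the saddle point's and those of the minima on both sides, the barrier in electronic energy above the reactant at its lowest located minimum in the gas phase comes to 40.2 kcal/mol at B3LYP-D3(BJ)/def2-SVP, 36.1 kcal/mol at B3LYP/6-31G(d), 37.5 kcal/mol at B3LYP-D3(BJ)/6-31G(d) and 40.6 kcal/mol at ωB97M-V/def2-TZVP.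

Two of those levels can also be set directly against the level of the geometries. With B3LYP-D3(BJ)/def2-SVP as the reference, B3LYP/6-31G(d)//B3LYP-D3(BJ)/def2-SVP gives a barrier, counted from the reactant at its lowest located minimum, that is 4.1 kcal/mol lower, in electronic energy in the gas phase. Likewise, with B3LYP-D3(BJ)/def2-SVP as the reference, B3LYP-D3(BJ)/6-31G(d)//B3LYP-D3(BJ)/def2-SVP gives a barrier, counted from the reactant at its lowest located minimum, that is 2.7 kcal/mol lower, in electronic energy in the gas phase.

How does the barrier respond once a continuum surrounds the molecule? Two solvents enter here, each in two models. For the first solvent, the barrier, counted from the reactant at its lowest located minimum, falls by 4.3 kcal/mol on the way from the gas phase into a conductor-like polarizable continuum model of acetonitrile, at B3LYP-D3(BJ)/def2-SVP, in electronic energy, and the barrier, counted from the reactant at its lowest located minimum, falls by 3.8 kcal/mol on the way from the gas phase into the SMD (solvation model based on density) continuum model of acetonitrile, at B3LYP-D3(BJ)/def2-SVP, in electronic energy. For the second solvent, the barrier, counted from the reactant at its lowest located minimum, falls by 2.2 kcal/mol on the way from the gas phase into a conductor-like polarizable continuum model of toluene, at B3LYP-D3(BJ)/def2-SVP, in electronic energy, and the barrier, counted from the reactant at its lowest located minimum, falls by 1.6 kcal/mol on the way from the gas phase into the SMD (solvation model based on density) continuum model of toluene, at B3LYP-D3(BJ)/def2-SVP, in electronic energy.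

Where does the step lead once the saddle point is passed?

The step has a reaction energy of 2.4 kcal/mol between the minima at the two ends of the path, in electronic energy at B3LYP-D3(BJ)/def2-SVP in the gas phase.

The step has a reaction energy of -11.3 kcal/mol between the minima at the two ends of the path, in electronic energy at ωB97M-V/def2-TZVP//B3LYP-D3(BJ)/def2-SVP in the gas phase.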